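Start with the groups at the reacting atoms, straight from the drawing: `Fc1c(F)c(F)c([C:1]#[C:9][CH2:6][B:8]2OCCO2)c(F)c1F.[CH2:5]=[O:3]>>Fc1c(F)c(F)c([C:1](=[C:9]=[CH2:6])[CH2:5][O:3][B:8]2OCCO2)c(F)c1F`. C1 carries a pentafluorophenyl ring and is joined to C9 by a triple bond. C9 has no hydrogen, and its other neighbour is C6, a methylene. C6 holds the boron, B8, and B8 carries two oxygens. Those two oxygens belong to an ethylene glycol unit, and the boron ring has five members: boron, two oxygens, two carbons. The left-hand partner is a propargylic boronic ester. The other molecule on that side is formaldehyde: C5 bears two hydrogens and a double bond to O3, with no further substituent.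

As drawn, from left to right, this step is a propargylboration of an aldehyde, in which the far end of the triple bond takes the carbonyl carbon over a ring of six.

On the right stands one molecule, an allene that also contains a borate ester. New on this side are C1-C5 and B8-O3; C6-B8 is gone. C1 has three carbon neighbours here: the fluorinated ring, C9 and C5. C1-C9, a triple bond on the left, is drawn as a double bond on the right. C9-C6, single on the left, rises to a double bond, and C9 carries two double bonds, one to C1 and one to C6. C6 ends as a bare methylene end with no boron on it. O3-C5 drops to a single bond, and C5 is a methylene between C1 and O3. O3 links C5 to B8, and B8 has three oxygens on it and no carbon.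

Both levels are run on one set of geometries, from B3LYP-D3(BJ)/def2-SVP; all energies are electronic energies in the gas phase; reaction energies are differences between the separate, relaxed molecules of the two sides. This step's reaction energy reads -39.1 kcal/mol at B3LYP/def2-SVP and -48.7 kcal/mol at B3LYP-D3(BJ)/def2-SVP: the reaction energy shifts by -9.6 kcal/mol. Within the class, over 48 counted steps, shifts run from -7.3 kcal/mol to -4.4 kcal/mol in eight cases of ten, with a median of -5.8 kcal/mol; this step, one of those counted, lies under that span. On a further step of the class, the class's rule gives that step's reaction energy at B3LYP-D3(BJ)/def2-SVP as the one at B3LYP/def2-SVP less 5.8 kcal/mol, allowing 1.5 kcal/mol, that span's farthest reach from its median; the margin is on the shift between the two levels alone, not on how accurate either level is. Applied to this step, the rule turns -39.1 kcal/mol into -44.9 kcal/mol (less 5.8 kcal/mol), against -48.7 kcal/mol at B3LYP-D3(BJ)/def2-SVP, a gap of 3.8 kcal/mol, outside the margin; if the 5.8 kcal/mol is left out, the gap comes to 9.6 kcal/mol.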